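`C[C:2](=O)[CH:5](C)[CH2:7]C`

How do I read this step from its structures, and how far does its barrier depend on the kind of calculation behind it?

Start with the drawing, which puts a carbonyl carbon, C2, on C5, and a methyl group on each of C5 and C7: `C[C:2](=O)[CH:5](C)[CH2:7]C>>C/[CH:7]=[CH:5]/C.C[CH:2]=O`. The steps of one class all share one pattern of changing bonds between the same elements; in this step a carbon-hydrogen bond forms, a carbon-carbon bond breaks, a carbon-hydrogen bond breaks and a carbon-carbon single bond becomes a double bond; the members are steps that start from one molecule, taken from two public data sets and computed anew. For the class it counts which bonds change and which of them share an atom, nothing else in the molecule; no member has more than 10 non-hydrogen atoms.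

The reactant is an open-chain ketone of six carbons. Its carbonyl carbon C2 bears the oxygen and a methyl group, and is bonded to C5. C5 carries one hydrogen beside its methyl group and is bonded to C7. C7 carries a methyl group, one unnamed hydrogen and H7, the atom that changes partners. In this one step C7-H7 breaks, C5-C2 breaks, C2-H7 forms, and C5-C7 rises to a double bond. At the saddle point the reacting atoms C2, C5, C7 and H7 form a ring of four atoms. Two molecules come out of the step. One is the trans alkene with the new double bond between C5 and C7, each of which now bears one methyl group and one hydrogen. The other is acetaldehyde, where C2 now bears the former H7 in the place of C5.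

Electronic energies in the gas phase, barriers from the minimum at the reactant end of the path; both levels on geometries from B3LYP-D3(BJ)/def2-SVP. Between B3LYP-D3(BJ)/def2-SVP and ωB97M-V/def2-TZVP this step's barrier moves by +2.7 kcal/mol: from 76.3 kcal/mol to 79.0 kcal/mol. Of its class 309 steps are computed alike: for them that move has a median of +2.7 kcal/mol, and eight of ten lie between +0.1 kcal/mol and +5.4 kcal/mol: this step lies inside that span. What carries over to a next step computed alike is the barrier at B3LYP-D3(BJ)/def2-SVP plus the class's median, with an allowance of 2.7 kcal/mol, as an estimate of the barrier at ωB97M-V/def2-TZVP: the sum lay that near in eight of ten or more of the steps counted. With nothing added this step's barriers at B3LYP-D3(BJ)/def2-SVP and at ωB97M-V/def2-TZVP lie 2.7 kcal/mol apart; the class's median added gives a sum of 79.0 kcal/mol, 0.0 kcal/mol away: within the allowance. This step is one of the 309 steps counted.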